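Bonds to make and break in `N#C/[CH:7]=[CH:2]\[CH:9]=[CH2:3].N#C[C:6]#[CH:1]>>N#C[C@H:7]1[CH:2]=[CH:9][CH2:3][CH:1]=[C:6]1C#N`: C3-C1 and C7-C6 are the two that form, and no bond breaks outright. The step drawn here, read from left to right, is a Diels-Alder reaction with an alkyne as the dienophile.

The diene is `[CH2:3]=[CH:9]/[CH:2]=[CH:7]\C#N`, a chain of four carbons in the order C3, C9, C2, C7. C3 is a methylene end with two hydrogens. C9 and C2 each carry one hydrogen, and C7 carries one hydrogen and a cyano group. The drawn double bonds are C3-C9 and C2-C7, joined through the single bond C9-C2. The cyano group on C7 and the vinyl group on C2 stand cis across C2-C7, as the drawing has it.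

The dienophile is `[CH:1]#[C:6]C#N`, a terminal alkyne: C1 carries a hydrogen, C6 carries a cyano group, and the triple bond runs between them. New bond C7-C6 joins the two carbons that bear cyano groups. New bond C3-C1 joins the methylene end of the diene to the alkyne carbon with the hydrogen.

Along the chain, C3-C9 drops to a single bond, C2-C7 drops to a single bond, and C9-C2 rises to a double bond. C1-C6 ends as a double bond.

The product `N#C[C:6]1=[CH:1][CH2:3][CH:9]=[CH:2][C@@H:7]1C#N` has a new six-membered carbon ring, with its double bonds at C9-C2 and C1-C6. In it C3 is a methylene, C7 is a stereocentre bearing a hydrogen and a cyano group, and the two cyano groups stand on neighbouring ring atoms, C7 and C6.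

B3LYP-D3(BJ)/def2-SVP, gas phase, for energies, geometries and harmonic frequencies alike; in this class two molecules meet at the saddle point, and both barriers count from the separated molecules. Vibrations keep half a quantum each even at absolute zero: the zero-point energy; its change on the way to the saddle point goes into the barrier. This reaction's barrier: 17.3 kcal/mol in electronic energy, 18.2 kcal/mol with zero-point energy; the correction is +0.9 kcal/mol. Over 78 counted reactions of the class: a median of +1.0 kcal/mol, +0.6 kcal/mol to +1.2 kcal/mol for four in five. What to try on a further reaction of the class: add 1.0 kcal/mol, allow a margin of 0.4 kcal/mol; at least four cases in five stayed inside that. Here: 17.3 kcal/mol plus 1.0 kcal/mol makes 18.3 kcal/mol, against 18.2 kcal/mol computed: 0.1 kcal/mol apart, inside the margin.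

How often such an estimate holds was counted on some computed cases of the class; for further cases it may hold less often.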